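The nitrone `COC(=O)C[N+:5](=[CH2:9])[O-:6]` has a bare methylene group at C9, double-bonded to N5. N5 carries the formal positive charge and O6 the formal negative charge, and the third substituent on N5 is a methylene group linked to a methyl ester. The ester group stands one carbon away from N5, and the drawn bond changes leave it untouched. The alkene `CC(=O)[C:1](C)=[CH2:2]` has two unlike ends: C2 is a methylene carbon with two hydrogens, whereas C1 holds a methyl group and an acetyl group.

The reaction as drawn runs `COC(=O)C[N+:5](=[CH2:9])[O-:6].CC(=O)[C:1](C)=[CH2:2]>>COC(=O)C[N:5]1[CH2:9][CH2:2][C@:1](C)(C(C)=O)[O:6]1`. The step drawn here, read from left to right, is a 1,3-dipolar cycloaddition of a nitrone to an alkene.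

On comparing the two sides, C9-C2 and O6-C1 are the new bonds, so C9 is joined to the methylene end of the alkene and O6 to the carbon with the methyl and acetyl groups. In the product, N5, C9, C2, C1 and O6 make up a ring of five atoms, with N5 bonded directly to O6 and neither formal charge left. C9-N5 and C2-C1 are drawn as single bonds on the product side. C1 carries four different groups there: O6, C2, the methyl group and the acetyl group. The path followed in the calculation is the endo, s-cis one, with acetyl as the reference group on the alkene.

Energies and bond orders come next. The level is B3LYP-D3(BJ)/def2-SVP in the gas phase, the energies are given in electronic energy and a barrier is counted from the complex of the two partners, unless something else is named. Bond orders are Wiberg bond orders in the IAO basis and charges are IAO charges.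

Two distances carry the course of the step, C9-C2 and O6-C1. Once 3% of the stretch of the path in which the bonds change lies behind, the electronic energy at B3LYP-D3(BJ)/def2-SVP in the gas phase has come to 2.5 kcal/mol above the complex of the two partners; C9-C2 measures 2.60 Å (bond order 0.10), O6-C1 measures 2.58 Å (0.05).

Where does the transition state lie? 37% of the stretch of the path in which the bonds change lies before the transition state. How does it rank by the bond changes themselves? Judged by how far the bond changes have come at the transition state, 34% on average (under 40% early, over 60% late), the transition state is early; the per cent of the stretch says where it lies on the way, which is another measure. The climb to this saddle point comes out as a barrier of 7.8 kcal/mol in electronic energy above the complex of the two partners at B3LYP-D3(BJ)/def2-SVP in the gas phase. Beside it stands a barrier of 12.1 kcal/mol in electronic energy above the complex of the two partners at ωB97M-V/def2-TZVP//B3LYP-D3(BJ)/def2-SVP in the gas phase.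

Do C9-C2 and O6-C1 change together or one after the other? Along the path C9-C2 changes before O6-C1. Along the path the bonds change in one stage. Which of the two has come further at the transition state? At the transition state, C9-C2 is further along than O6-C1. At which points of the stretch are the two bonds half changed? C9-C2 is half changed at 39% of the stretch of the path in which the bonds change, and O6-C1 is half changed at 68% of that stretch.

Now C9-C2 and O6-C1 once more. Once 99% of the stretch of the path in which the bonds change lies behind, the electronic energy at B3LYP-D3(BJ)/def2-SVP in the gas phase has come to 15.6 kcal/mol below the complex of the two partners; C9-C2 measures 1.55 Å (bond order 0.97), O6-C1 measures 1.54 Å (0.83).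

From the point at 99% of that stretch the energy has 7.4 kcal/mol yet to fall to the minimum at the product end of the path. The step has a -23.0 kcal/mol reaction energy in electronic energy between the minima at the two ends of the path at B3LYP-D3(BJ)/def2-SVP in the gas phase.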